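The reactant side shows one molecule: a six-membered ring holding an oxygen and a nitrogen side by side, with an imine group outside the ring on the carbon next to the oxygen, `[H]/[N:3]=[c:5]1\onc[cH:9][cH:8]1>>C1=NO[C@:5]23[NH:3][C@H:8]2[C@H:9]13`. In the drawn product the imine nitrogen and its carbon are tied into two fused three-membered rings. Two bonds form: N3-C8 and C5-C9.

Atom by atom, the IAO charge, at B3LYP-D3(BJ)/def2-SVP, in e at the reactant end of the path, then at the transition state, then at the product end: N3 -0.47, -0.38, -0.36; C5 0.31, 0.37, 0.27; C9 -0.15, -0.30, -0.17; C8 -0.13, -0.08, -0.13. C9 is the ring carbon that carries one hydrogen and lies between C8 and the carbon of the ring's carbon-nitrogen double bond; of the three places it is at the transition state that C9 is most negative: by 0.15 e against the reactant end of the path, by 0.13 e against the product end.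

Once more in the order reactant end of the path, transition state, product end, the bonds that change have these Wiberg orders (IAO basis, at B3LYP-D3(BJ)/def2-SVP): N3-C8 0.02, 0.81, 0.94; C5-C9 0.01, 0.39, 0.94; N3-C5 1.82, 1.18, 1.05; C8-C9 1.75, 1.01, 0.92. N3 is the imine nitrogen with its hydrogen, and C8 is the ring carbon directly attached to the imine carbon C5; at the transition state N3-C8, which forms, has gone through 85% of its change in bond order, the most among the bonds that form or break, and C5-C9, which forms, through 41%, the least. A synchronicity of 1 would mean that the bonds that form or break (N3-C8 and C5-C9) have all gone through the same share of their change in bond order at the transition state; it is 0.65, and the bonds that only change their order are not counted in it. The transition state has a single imaginary frequency of 456i cm-1; of the stretching of the two forming bonds in that mode C5-C9 makes up the largest share, 96%. Reactant end of the path, transition state, product end: in that order, the sum of the Wiberg orders of the changing bonds that end at one atom: C9 (C5-C9 and C8-C9): 1.76, 1.40, 1.86, the transition state's the lowest of the three. Lowest at the transition state, by 0.10 or more against both ends, in 95, neither lowest nor highest by that much in 5, highest in 0: that is how the sum of the orders of an atom's changing bonds stands in every 100 labelled atoms, in the steps computed for this set as this one was, that have two or more such bonds and are more negative at the transition state than at either end of the path; C9 is among the 95 with the lowest sum at the transition state. For the closing of the four reacting atoms N3, C5, C9 and C8 into the bicyclic core, the calculation gives an 85.3 kcal/mol barrier in electronic energy above the minimum at the reactant end of the path at ωB97M-V/def2-TZVP//B3LYP-D3(BJ)/def2-SVP in the gas phase.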